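`CC/[CH:7]=[CH:5]/[CH:1]=[CH:8]/CCC[CH:2]=[CH2:6]`

A: Start with the reacting carbons. C7 carries an ethyl group. C8 carries a chain of three methylene groups, and that chain ends at C2. C6 is a methylene end. C5 and C1 stand between C7 and C8 in the diene.

B: Put the whole step down.

A: The step as drawn: `CC/[CH:7]=[CH:5]/[CH:1]=[CH:8]/CCC[CH:2]=[CH2:6]>>CC[C@@H:7]1[CH2:6][C@@H:2]2CCC[C@@H:8]2[CH:1]=[CH:5]1`

A: The step drawn here, read from left to right, is an intramolecular Diels-Alder reaction.

B: Which bonds change?

A: Two bonds form, C8-C2 and C7-C6. C1-C5 rises to a double bond. C8-C1, C5-C7 and C2-C6 each drop to a single bond. The product as drawn holds a five-membered ring fused to a six-membered ring.

B: What would one expect from the structures alone, and which bond would come first?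

A: The forecaster reasoned that C8-C2 would form before C7-C6. It reasoned that the chain would hold C8 and C2 close together. That pairing should also be the more substituted one. The forecaster thought that C7-C6 would close the larger ring with more freedom.

B: And the course of the path?

A: The forecaster concluded that the path would run in one stage with no intermediate.

B: What would set the height of the barrier?

A: The forecaster judged that lost conjugation and distortion of the diene would govern it. The forecaster guessed a figure for that barrier from those costs.

B: And the position of the transition state?

A: The forecaster expected a central transition state. The forecaster reasoned that the bonds would be partly formed there and that neither end would feel a strong electronic bias.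

B: Now the calculation. What are its terms?

A: Here the level is B3LYP-D3(BJ)/def2-SVP in the gas phase, energies are told in electronic energy and a barrier is measured from the minimum at the reactant end of the path, save where something else is named, and by bond order is meant the Wiberg bond order in the IAO basis.

B: Where does the transition state lie?

A: The transition state comes at 47% of the stretch of the path in which the bonds change. The blind forecast that the transition state would be central does not hold: judged by how far the bond changes have come at the transition state, 37% on average (under 40% early, over 60% late), the transition state is early; the per cent of the stretch says where it lies on the way, which is another measure.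

B: What do C8, C2, C7 and C6 look like there?

A: 47% into the stretch of the path in which the bonds change, the electronic energy at B3LYP-D3(BJ)/def2-SVP in the gas phase stands at 19.2 kcal/mol above the minimum at the reactant end of the path; C8-C2 is 2.30 Å long (bond order 0.33), C7-C6 is 2.19 Å long (0.40).

B: How high is the climb?

A: In the calculation the climb comes out as a 24.0 kcal/mol barrier above the minimum at the reactant end of the path, in electronic energy at ωB97M-V/def2-TZVP//B3LYP-D3(BJ)/def2-SVP in the gas phase. The path itself has a 19.2 kcal/mol barrier above the minimum at the reactant end of the path, in electronic energy at B3LYP-D3(BJ)/def2-SVP in the gas phase. The blind forecast of 25.0 kcal/mol for the barrier in electronic energy above the minimum at the reactant end of the path at B3LYP-D3(BJ)/def2-SVP in the gas phase proved 5.8 kcal/mol too high.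

B: Where do C8-C2 and C7-C6 reach their halfway mark?

A: C8-C2 is half changed at 57% of the stretch of the path in which the bonds change, and C7-C6 is half changed at 53% of that stretch. The blind forecast that C8-C2 would change before C7-C6 along the path stays open: the calculation does not settle it.

B: How many stages are there?

A: The forecast that the path would run in one stage holds: the path has a single stage.

B: What do C8-C2 and C7-C6 look like toward the close of the stretch?

A: 97% into the stretch of the path in which the bonds change, the electronic energy at B3LYP-D3(BJ)/def2-SVP in the gas phase stands at 20.4 kcal/mol below the minimum at the reactant end of the path; C8-C2 is 1.72 Å long (bond order 0.91), C7-C6 is 1.65 Å long (0.95). From the point at 97% of that stretch the energy has 15.5 kcal/mol yet to fall to the minimum at the product end of the path. The calculation gives a reaction energy that comes to -35.9 kcal/mol between the minima at the two ends of the path, in electronic energy at B3LYP-D3(BJ)/def2-SVP in the gas phase.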